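Which bonds have to be made and broken in `CO[C:2](=[O:3])[CH-:4][N+:7]#[C:9]C#N>>CO[c:2]1[o:3][c:9](C#N)[n:7][cH:4]1`? As drawn, from left to right, this step is a ring closure of a C-acyl nitrile ylide to an oxazole.

What does the reactant hold at its reacting atoms? In `CO[C:2](=[O:3])[CH-:4][N+:7]#[C:9]C#N`, N7 carries the positive charge and is triple-bonded to C9, which bears the cyano group. C4 carries the negative charge and one hydrogen, and is bonded to N7 and to C2. C2 bears the methoxy group and is double-bonded to O3.

What changes? C9-O3 forms. C2-O3 drops to a single bond and C4-C2 rises to a double bond. C9-N7, drawn triple, is double in a Kekulé form of the product. The skeleton loses no bond between labelled atoms.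

What is new in the product? In `COc1cnc(C#N)o1`, a five-membered ring has closed, and the two formal charges are gone.

Gas phase, electronic energies, barriers from the reactant at its lowest located minimum; the geometries come from B3LYP-D3(BJ)/def2-SVP. At B3LYP-D3(BJ)/def2-SVP this step's barrier is 6.9 kcal/mol, at ωB97M-V/def2-TZVP 5.4 kcal/mol: a move by -1.5 kcal/mol. Eight of ten of the 53 steps of its class computed alike show a move between -2.0 kcal/mol and -0.1 kcal/mol, with a median of -1.0 kcal/mol: this step lies inside that span. The ωB97M-V/def2-TZVP barrier of a next step computed alike is estimated from its B3LYP-D3(BJ)/def2-SVP barrier by adding the class's median, and 1.0 kcal/mol is the allowance: in the class itself that held for eight of ten or more of the steps. With nothing added this step's barriers at B3LYP-D3(BJ)/def2-SVP and at ωB97M-V/def2-TZVP lie 1.5 kcal/mol apart; with the median added the sum reads 5.9 kcal/mol and misses by 0.5 kcal/mol: within the allowance. None of the 53 steps counted is this step.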